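`[CuH:4]<-1(<-[C]2N(C)C(=C(N2C)C)C)<-[CH2:1]=[CH:3]1Cn1cc2c(n1)cc(N/C(=C1\C(=O)C=C(OC1=O)C)C)cc2`

The organic partner in your question is a terminal alkene, C1-C3, held on Cu4 through both of its carbons. C3 carries a methylene that leads to the ring nitrogen of an indazole, and the indazole holds an enamine-linked pyrandione at its far end. Here is the step: `[CuH:4]<-1(<-[C]2N(C)C(=C(N2C)C)C)<-[CH2:1]=[CH:3]1Cn1cc2c(n1)cc(N/C(=C1\C(=O)C=C(OC1=O)C)C)cc2>>[Cu:4](<-[C]1N(C)C(=C(C)N1C)C)[CH2:1][CH2:3]Cn1cc2ccc(cc2n1)N/C(C)=C1/C(=O)OC(C)=CC1=O`.

An arrow marks a ligand atom that lends electrons to the metal, and arrows from neighbouring carbons stand together for one side-on hold. Read the drawing from the metal outward. The ligands on Cu4 at the start include a tetramethyl imidazolylidene carbene. Cu4 also holds H4 directly, and the alkene sits with it on the same metal. Which atoms take part? As drawn, C3-H4 forms while Cu4-H4 and Cu4-C3 break. The carbene stays on Cu4 from start to end, and the indazole and the pyrandione are carried along as passengers.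

Which way round does the alkene add? The step is an insertion of an alkene into a copper-hydrogen bond that leaves copper on the end carbon. The direction of addition was set by the drawing and not found by the calculation, and the direction with Cu4 on C3 is not told here. Where does this step sit in the wider chemistry? This is one step of the cycle, from a complex treated as formed. What spin does the complex carry? The complex was taken as a singlet throughout. Did any other part of the molecule get a turn? No other reactive group of the molecule was tried. Where do the figures below come from? A neural network potential named OrbMol v2 gave both geometries and energies; the potential was trained to reproduce ωB97M-V/def2-TZVPD, and a small network, taught at that level on copper hydride insertions that leave copper on the inner carbon and on like steps at other metals, but on none that leave copper on the end carbon, corrected both geometries and energies.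

Now follow the shape, keeping your eye on H4 and the alkene carbons. How far has H4 moved from the metal? In the reactant form Cu4-H4 is 1.58 Å, at the transition state 1.64 Å. How near has it come to its new partner? At the transition state C3-H4 reads 1.57 Å. Does C3 let go of the metal by this point? Cu4-C3 is 2.04 Å both in the reactant form and at the transition state. What happens inside the alkene? C3-C1 is 1.38 Å in the reactant form and 1.44 Å at the saddle. In the product form, C1 links Cu4 to C3, and C3 is a chain carbon between C1 and the methylene. What about the distances there? Bond lengths at the end are left out, as too few were checked.

What do the energies say? Gas-phase electronic energy is meant, counted from the starting minimum. This step has a barrier of 12.6 kcal/mol. A single starting conformer underlies the barrier. The step ends 27.2 kcal/mol below its start. The product form faces a return barrier of 39.8 kcal/mol. What about the zero-point term? Zero-point energy is left out of the electronic energies, and a hydrogen moves in this step.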